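The forecaster could see the two drawn structures, the list of bonds that change, the level of theory and the medium; no length, bond order, charge or energy of the calculation was available to it. The reaction is `C[C:7](=[CH2:4])[N:6](O)[C:2](N)=O>>C/[C:7]([CH2:4][C:2](N)=O)=[N:6]/O`. In the reactant `[CH2:4]=[C:7](C)[N:6](O)[C:2](N)=O` the carbamoyl carbon C2 is bonded to N6, which also bears a hydroxyl group and the alkenyl carbon C7. In the product `C/[C:7]([CH2:4][C:2](N)=O)=[N:6]/O` the carbamoyl group stands on C4. Between the two pictures C2-C4 forms and N6-C2 breaks. N6-C7 rises to a double bond, and C7-C4 drops to a single bond. The reacting atoms C2, C4, C7 and N6 form a ring of four atoms at the transition state.

From these structures the forecaster reasoned that a four-membered arrangement would deny the migrating carbon good overlap with both partners at once, so the step should be costly. The forecaster thought that some features would soften this. It reasoned that C2, carrying a carbonyl and an amino group, would tolerate partial positive character and would behave rather like an acyl cation handed from nitrogen to carbon. The forecaster argued that the lone pair on the hydroxyl-bearing nitrogen should be released readily toward C7 as the bond to C2 loosened, and that the methyl group would support the developing imine carbon. Weighing these influences, the forecaster concluded that the barrier would be reduced from what the four-centre geometry alone would demand. For the geometry, the forecaster pictured C2 bound in equal measure to N6 and to C4. The forming bond was expected to be long and the breaking bond stretched, and both changes were expected to stand at a comparable stage, so that the transition state should be central.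

The geometry of the saddle point comes next. The calculation gives lengths of 2.43 Å for C2-C4 and 2.20 Å for N6-C2 at the transition state. For what follows on electrons, the charges are IAO charges and the bond orders are of Wiberg's kind, in the IAO basis, at B3LYP-D3(BJ)/def2-SVP on the data set's geometries. At these distances the calculation finds a bond order of 0.16 for C2-C4 at the transition state and a bond order of 0.21 for N6-C2. The two bonds of the ring that persist show a bond order of 1.16 for N6-C7 and a bond order of 1.34 for C7-C4. On how far each changing bond has come: C2-C4 has made 15% of its change in bond order, and N6-C2 has made 81% of its change in bond order. N6-C2 is further along than C2-C4 at the transition state. The two changes stand further apart than the forecaster expected when it put them at a comparable stage. The average of the two is a separate quantity: on average the two forming and breaking bonds stand at 48% of their change in bond order at the transition state. The calculation also gives a synchronicity of 0.32 at the transition state. The charge distribution in the ring has C2 with a charge of 0.51 e at the transition state, N6 with a charge of -0.27 e and C4 with a charge of -0.41 e.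

The energies need a convention: the level is B3LYP-D3/TZVP in the gas phase and the energies are given in electronic energy, unless something else is named; a barrier is counted from the reactant as the data set optimised it on its own. Bond orders and charges are ours, at B3LYP-D3(BJ)/def2-SVP on the geometries of the RGD1 data set; the energies are that set's own, at B3LYP-D3/TZVP; the set assigned the saddle point to this reaction with a trained classifier, and it reports no path followed from it at a DFT level. For the forward direction the calculation gives a 62.6 kcal/mol barrier in electronic energy at B3LYP-D3/TZVP in the gas phase (above the reactant as the data set optimised it on its own). Between the two sides it gives a reaction energy in electronic energy at B3LYP-D3/TZVP in the gas phase (between the molecules of the two sides, each as the data set optimised it on its own) that comes to -14.6 kcal/mol. For the way back there is a reverse barrier in electronic energy at B3LYP-D3/TZVP in the gas phase (above the product as the data set optimised it on its own) that comes to 77.2 kcal/mol.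

The verdicts can now be taken item by item. On the forming bond: the blind forecast of 2.15 Å for C2-C4 at the transition state is 0.28 Å shorter than the calculated value. On the breaking bond: the forecast of 1.90 Å for N6-C2 is 0.30 Å shorter than the calculated value. On the position of the saddle point: the blind forecast that the transition state would be central holds: this is a central transition state. On the barrier: the blind forecast of 38.0 kcal/mol for the barrier in electronic energy at B3LYP-D3/TZVP in the gas phase (above the reactant as the data set optimised it on its own) lies 24.6 kcal/mol under the calculated value.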